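In the step `CC(C)C/[CH:6]=[CH:5]/[CH2:2][N:7]=[N+:8]=[N-:1]>>CC(C)C[C@@H:6]([CH:5]=[CH2:2])[N:1]=[N+:8]=[N-:7]`, N1-C6 forms and N7-C2 breaks. The step drawn here, read from left to right, is a [3,3]-sigmatropic shift of an allylic azide (Winstein rearrangement).

What is the starting molecule? It is an open chain with no ring, holding seven carbons and three nitrogens. C2 is a methylene carbon, joined to C5 and bearing the azide through N7. C5 and C6 each carry one hydrogen and share a double bond, drawn trans. C6 also bears an isobutyl group, attached through its methylene carbon, with two methyl groups on the methine carbon beyond it.

How is the azide built? Its three nitrogens form the chain N7, N8, N1. N7 is formally neutral and bonded to C2, N8 carries the formal positive charge, and N1, the free end, carries the formal negative charge.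

What happens at the reacting atoms? N1-C6 forms at the alkene carbon that bears the isobutyl group, and N7-C2 breaks at the methylene carbon. In the same step, C2-C5 rises to a double bond and C5-C6 drops to a single bond.

What is new in the product? C6 now bears the azide through N1, along with its hydrogen, the isobutyl group and C5, and it is a stereocentre, drawn as one configuration. C2 and C5 now form a vinyl group, with C2 as its methylene end. N1 is now the formally neutral nitrogen, and N7 is the free end with the formal negative charge.

On geometries from B3LYP-D3(BJ)/def2-SVP throughout: electronic energies in the gas phase, with barriers from the reactant at its lowest located minimum. +2.4 kcal/mol: by so much this step's barrier moves from B3LYP-D3(BJ)/def2-SVP, 23.9 kcal/mol, to ωB97M-V/def2-TZVP, 26.3 kcal/mol. In its class, 46 steps computed alike, the same change comes to +2.6 kcal/mol in the median and to between +2.3 kcal/mol and +3.3 kcal/mol in eight of ten: this step lies inside that span. For a next step of this class computed alike: add the class's median to the barrier at B3LYP-D3(BJ)/def2-SVP and allow for 0.7 kcal/mol: in eight of ten or more of these steps the sum lay that near the barrier at ωB97M-V/def2-TZVP. For this step too the sum came within the allowance: 26.5 kcal/mol, 0.2 kcal/mol from its barrier at ωB97M-V/def2-TZVP; without the median added the miss is 2.4 kcal/mol; this step is itself among the 46 steps counted.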